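I look at the drawing as the forecaster did: `c1ccccc1[C@@]1([N:5](CCC(OC)=O)CCC[CH2:3][Br:6])c2ccccc2C(=O)N1Cc1ccccc1>>c1c(cccc1)CN1[C@@]([N+:5]2(CCC(=O)OC)CCC[CH2:3]2)(c2ccccc2)c2ccccc2C1=O.[Br-:6]`. The step is a displacement of bromide by an amine of the same chain, which closes a ring. The forecaster reasoned that a neutral molecule would give an ion pair here. It reasoned that charge would be created with nothing around to receive it. That should push the barrier up and make the transition state late. I count the ring in the product: one nitrogen and four carbons. The forecaster thought a closure of this size would normally be fast and cheap. It also expected the tether to bend the nitrogen-carbon-bromine angle somewhat away from a straight line. It reasoned that the fully substituted carbon on N5 would make quaternisation there costly. It thought the lone pair of N5 would be weakened by that carbon and the nearby amide. Bromide should be a good leaving group. The cation and anion should stay close, and their attraction should help. The forecaster weighed these pulls against each other and concluded on one free energy barrier. It expected C3-Br6 to be strongly stretched at the saddle point. It expected N5-C3 to be well formed there, since charge separation should make the transition state late. It thought the substituents on N5 would keep that bond somewhat long.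

Now I leave the expectations and take the calculation. Both energies and geometries stem from the neural network potential OrbMol v2. Gas-phase free energy (Grimme's treatment of low modes, 1 atm and 298 K) is meant, measured from the starting minimum, where nothing else is named. For the step as a whole I write down a reaction energy of 21.0 kcal/mol, from start to end of the path, the products staying together as an ion pair. How high is the climb? The computation returns a 36.7 kcal/mol barrier. The blind forecast of 26.0 kcal/mol for the barrier proved 10.7 kcal/mol too low. The path was traced from one initial conformer.

Now the two bonds. The bond orders are of Wiberg's kind, by GFN2-xTB. C3-Br6 breaks in this step. I note a C3-Br6 distance of 1.95 Å at the start of the path. Then I read C3-Br6 with a bond order of 0.52 at the transition state and a C3-Br6 distance of 2.52 Å in the transition structure. The forecast of 2.60 Å for C3-Br6 came out 0.08 Å too long. N5-C3 forms in the same step. For the ring I note N5-C3 measuring 1.52 Å at the product end of the path. Then I read N5-C3 with a bond order of 0.36 at the transition state and an N5-C3 distance of 1.99 Å at the saddle. The forecast of 2.05 Å for N5-C3 proved 0.06 Å too long. The potential approximates ωB97M-V in def2-TZVPD. The reaction energy is uphill only because nothing solvates the ions in the gas phase: in a polar solvent such a ring closure runs downhill, to the ammonium salt.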